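Before anything else, look at what sits where in `c1csc([C:3]#[N+:2][O-:1])c1.CC/[CH:6]=[CH:4]/C=O>>CC[C@@H:6]1[C:3](c2cccs2)=[N:2][O:1][C@H:4]1C=O`. On the left, a thiophene ring sits on C3. C3 is tied to N2, which carries a positive charge, and N2 is tied to O1, which carries a negative charge. On the other partner, C4 and C6 share the double bond; an aldehyde group sits on C4 and an ethyl group on C6. Comparing the two sides of the drawing, C3-C6 and O1-C4 are new bonds. C6-C4 drops to a single bond, and C3-N2 is drawn triple on the left and double on the right. The product has a five-membered ring made of C3, N2, O1, C4 and C6, with the thiophene ring still on C3, the ethyl group on C6 and the aldehyde group on C4.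

As drawn, from left to right, this step is a 1,3-dipolar cycloaddition of a nitrile oxide to an alkene.

The saddle point and the minima on both sides were optimised at B3LYP-D3(BJ)/def2-SVP in the gas phase, and every other level here is a single point on those geometries. At the saddle point, the reacting atoms form a ring of five atoms, and the arrangement is s-cis: the carbonyl group on C4 has its oxygen on the same side of its bond to C4 as the double bond C6-C4. Someone planning this reaction has three questions. How high is the barrier? How far does that number differ from one level to another? And how much energy does the whole step give off?

For the energies, the level is B3LYP-D3(BJ)/def2-SVP in the gas phase, the energies are given in electronic energy and a barrier is counted from the separated molecules, unless something else is named.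

Start with the differences. With a change of basis set alone, from B3LYP-D3(BJ)/def2-SVP to B3LYP-D3(BJ)/6-31G(d)//B3LYP-D3(BJ)/def2-SVP the barrier, counted from the separated molecules, falls by 1.9 kcal/mol; both barriers are in electronic energy in the gas phase. With a change of both functional and basis set, from B3LYP-D3(BJ)/def2-SVP to M06-2X/6-311+G(d,p)//B3LYP-D3(BJ)/def2-SVP the barrier, counted from the separated molecules, rises by 5.8 kcal/mol; both barriers are in electronic energy in the gas phase. With a third single point, from B3LYP-D3(BJ)/def2-SVP to ωB97M-V/def2-TZVP//B3LYP-D3(BJ)/def2-SVP the barrier, counted from the separated molecules, rises by 4.5 kcal/mol; both barriers are in electronic energy in the gas phase. The last two single points share one functional and differ in basis set. On the first of them, from B3LYP-D3(BJ)/def2-SVP to ωB97X-D/def2-SVP//B3LYP-D3(BJ)/def2-SVP the barrier, counted from the separated molecules, rises by 3.7 kcal/mol; both barriers are in electronic energy in the gas phase. On the second, from B3LYP-D3(BJ)/def2-SVP to ωB97X-D/def2-TZVP//B3LYP-D3(BJ)/def2-SVP the barrier, counted from the separated molecules, rises by 7.2 kcal/mol; both barriers are in electronic energy in the gas phase.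

How high, then, is the barrier itself at each of these levels? Level after level on the same structures (the saddle point and the minima on both sides, from B3LYP-D3(BJ)/def2-SVP), the barrier in electronic energy above the separated molecules in the gas phase reads 7.9 kcal/mol at B3LYP-D3(BJ)/def2-SVP, 6.0 kcal/mol at B3LYP-D3(BJ)/6-31G(d), 13.7 kcal/mol at M06-2X/6-311+G(d,p), 12.4 kcal/mol at ωB97M-V/def2-TZVP, 11.6 kcal/mol at ωB97X-D/def2-SVP and 15.1 kcal/mol at ωB97X-D/def2-TZVP.

Now the whole step, from the two starting molecules to the ring product. The calculation has a -38.1 kcal/mol reaction energy between the separate, relaxed molecules of the two sides, in electronic energy at B3LYP-D3(BJ)/def2-SVP in the gas phase. With the change of basis set alone, the step shows a -42.1 kcal/mol reaction energy between the separate, relaxed molecules of the two sides, in electronic energy at B3LYP-D3(BJ)/6-31G(d)//B3LYP-D3(BJ)/def2-SVP in the gas phase. The next two single points give a -44.9 kcal/mol reaction energy between the separate, relaxed molecules of the two sides, in electronic energy at M06-2X/6-311+G(d,p)//B3LYP-D3(BJ)/def2-SVP in the gas phase and a -46.7 kcal/mol reaction energy between the separate, relaxed molecules of the two sides, in electronic energy at ωB97M-V/def2-TZVP//B3LYP-D3(BJ)/def2-SVP in the gas phase. The last pair gives a -45.7 kcal/mol reaction energy between the separate, relaxed molecules of the two sides, in electronic energy at ωB97X-D/def2-SVP//B3LYP-D3(BJ)/def2-SVP in the gas phase and a -41.2 kcal/mol reaction energy between the separate, relaxed molecules of the two sides, in electronic energy at ωB97X-D/def2-TZVP//B3LYP-D3(BJ)/def2-SVP in the gas phase.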